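In `C[Si:6](C)(c1ccc([N+](=O)[O-])cc1)[CH2:1][C:8]#[N:2]>>C[Si:6](C)(c1ccc([N+](=O)[O-])cc1)[N:2]=[C:8]=[CH2:1]` two bonds are at stake: Si6-N2 forms and Si6-C1 breaks. The silicon atom Si6 carries two methyl groups and a benzene ring with a nitro group opposite the silicon, and these three stay on it from end to end. In the reactant Si6 is bonded to the methylene carbon C1, C1 is bonded to C8, and C8 is bonded to N2 of the cyano group.

As drawn, from left to right, this step is a 1,3 shift of silicon from carbon to nitrogen in alpha-silyl nitriles.

What happens to the atoms in between? Read from the drawing, C1-C8 gains double-bond character, and C8-N2, drawn triple in `C[Si:6](C)([CH2:1][C:8]#[N:2])c1ccc([N+](=O)[O-])cc1`, is drawn double in `[CH2:1]=[C:8]=[N:2][Si:6](C)(C)c1ccc([N+](=O)[O-])cc1`. The product ends in the terminal methylene C1, doubly bonded to C8, with C8 doubly bonded to N2 and N2 bonded to Si6.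

Where does the calculation stand on this path? The saddle point and the minima on both sides were optimised at B3LYP-D3(BJ)/def2-SVP. Every other level here is a single point on those geometries. Two questions remain open. How much does the barrier differ when the level changes, and in which direction at each level? And how high is the barrier at each of them?

The setting, unless another is named: electronic energy, B3LYP-D3(BJ)/def2-SVP, the gas phase, with a barrier measured from the reactant at its lowest located minimum.

Four other levels come next, one name after another. For the first of them, from B3LYP-D3(BJ)/def2-SVP to M06-2X/6-31G(d)//B3LYP-D3(BJ)/def2-SVP the barrier, counted from the reactant at its lowest located minimum, falls by 1.1 kcal/mol; both barriers are in electronic energy in the gas phase. For the second, from B3LYP-D3(BJ)/def2-SVP to PBE0-D3(BJ)/def2-SVP//B3LYP-D3(BJ)/def2-SVP the barrier, counted from the reactant at its lowest located minimum, moves by 1.0 kcal/mol: the two values count as about the same; both barriers are in electronic energy in the gas phase. For the third, from B3LYP-D3(BJ)/def2-SVP to ωB97M-V/def2-TZVP//B3LYP-D3(BJ)/def2-SVP the barrier, counted from the reactant at its lowest located minimum, falls by 2.5 kcal/mol; both barriers are in electronic energy in the gas phase. For the fourth, from B3LYP-D3(BJ)/def2-SVP to ωB97X-D/6-311+G(d,p)//B3LYP-D3(BJ)/def2-SVP the barrier, counted from the reactant at its lowest located minimum, rises by 2.2 kcal/mol; both barriers are in electronic energy in the gas phase.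

How high does the saddle point stand at each level? In the calculation, the barrier in electronic energy above the reactant at its lowest located minimum in the gas phase, always with the saddle point and the minima on both sides as optimised at B3LYP-D3(BJ)/def2-SVP, comes to 55.0 kcal/mol at B3LYP-D3(BJ)/def2-SVP, 53.9 kcal/mol at M06-2X/6-31G(d), 54.0 kcal/mol at PBE0-D3(BJ)/def2-SVP, 52.5 kcal/mol at ωB97M-V/def2-TZVP and 57.2 kcal/mol at ωB97X-D/6-311+G(d,p).

And the energy between the two ends of the step? How does it read at each level, taken in the same order? The starting value is a reaction energy that comes to 7.4 kcal/mol between the reactant and the product, each at its lowest located minimum, in electronic energy at B3LYP-D3(BJ)/def2-SVP in the gas phase. Next stands a reaction energy that comes to 11.4 kcal/mol between the reactant and the product, each at its lowest located minimum, in electronic energy at M06-2X/6-31G(d)//B3LYP-D3(BJ)/def2-SVP in the gas phase. Then comes a reaction energy that comes to 8.2 kcal/mol between the reactant and the product, each at its lowest located minimum, in electronic energy at PBE0-D3(BJ)/def2-SVP//B3LYP-D3(BJ)/def2-SVP in the gas phase. The fourth value is a reaction energy that comes to 8.9 kcal/mol between the reactant and the product, each at its lowest located minimum, in electronic energy at ωB97M-V/def2-TZVP//B3LYP-D3(BJ)/def2-SVP in the gas phase. Closing the round is a reaction energy that comes to 11.1 kcal/mol between the reactant and the product, each at its lowest located minimum, in electronic energy at ωB97X-D/6-311+G(d,p)//B3LYP-D3(BJ)/def2-SVP in the gas phase.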